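`O=[N+]([O-])c1ccc([S@:1](=O)[O:8][CH2:5][C:3]#[CH:6])cc1`

As drawn, the sulfur atom S1 carries three groups: a benzene ring with a nitro group para to the sulfur, a doubly bonded oxygen that bears no label, and the singly bonded oxygen O8. O8 is bonded to the methylene carbon C5, C5 to the alkyne carbon C3, and C3 by a triple bond to the terminal carbon C6, which carries one hydrogen. The reaction as drawn is `O=[N+]([O-])c1ccc([S@:1](=O)[O:8][CH2:5][C:3]#[CH:6])cc1>>O=[N+]([O-])c1ccc([S@@:1](=O)([CH:6]=[C:3]=[CH2:5])=[O:8])cc1`. The step drawn here, read from left to right, is a [2,3] rearrangement of a propargyl sulfinate to an allenyl sulfone.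

The left side is a sulfinate ester, in which S1 is drawn with a defined configuration and S1, O8, C5, C3 and C6 form an open chain of five atoms. S1 and C6 stand at the two ends of that chain and share no bond. The right side is an allenyl sulfone. Its sulfur carries four groups: the nitro-bearing benzene ring, two doubly bonded oxygens, one of which is O8, and the allene carbon C6. C6-S1 is the new bond, and it joins the two ends of the chain. C5-O8 is gone, and C5 has no oxygen neighbour on the product side. O8-S1 rises to a double bond. C3-C5 rises to a double bond, and C6-C3 drops to a double bond. C3 is the middle carbon of the allene, with two double bonds and no hydrogen. C5 is its methylene end, and C6 is its other end, with one hydrogen and the sulfur.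

Each reaction energy is taken between the reactant and the product, each at its lowest located minimum; the geometries come from B3LYP-D3(BJ)/def2-SVP and stay the same at both levels; all energies are electronic energies in the gas phase. From B3LYP-D3(BJ)/def2-SVP to B3LYP-D3(BJ)/def2-TZVP this step's reaction energy goes from -1.4 kcal/mol to -15.8 kcal/mol: a shift of -14.4 kcal/mol. Over 78 counted steps of this class, shifts run from -15.3 kcal/mol to -13.1 kcal/mol in eight cases of ten, with a median of -14.3 kcal/mol; this step is among those counted and lies inside that span. For a further step of this class, the class's rule gives that step's reaction energy at B3LYP-D3(BJ)/def2-TZVP as the one at B3LYP-D3(BJ)/def2-SVP less 14.3 kcal/mol, give or take 1.2 kcal/mol, as far as that span reaches from the median; what the margin covers is the shift's spread among the counted steps, not the error of either level. On this step: -1.4 kcal/mol less 14.3 kcal/mol gives -15.7 kcal/mol, where B3LYP-D3(BJ)/def2-TZVP gives -15.8 kcal/mol, a gap of 0.1 kcal/mol, inside the margin.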